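`O=C1CC[N+:1](=[CH2:2])[N-:5]1.Brc1ccc(C[C:3]#[CH:9])cc1`

The left-hand partner is a five-membered ring with a carbonyl group in it. Within that ring, N1 carries the formal positive charge and bears an exocyclic methylene end, C2, joined to it by a double bond. N1 is bonded directly to N5, which carries the formal negative charge and stands next to the carbonyl carbon. Two methylene groups link that carbonyl carbon back to N1. In the other partner the reacting atoms are the two carbons of a triple bond: C9 is the terminal carbon and bears a hydrogen, while C3 bears a benzyl group whose benzene ring has a bromine in the para position. The reaction as drawn is `O=C1CC[N+:1](=[CH2:2])[N-:5]1.Brc1ccc(C[C:3]#[CH:9])cc1>>O=C1CC[N:1]2[CH2:2][CH:9]=[C:3](Cc3ccc(Br)cc3)[N:5]12`.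

As drawn, from left to right, this step is a 1,3-dipolar cycloaddition of an azomethine imine to an alkyne.

The drawing pairs C2 with C9 and N5 with C3, so C2-C9 and N5-C3 are the two new bonds. C2-N1 drops to a single bond, and C9-C3, drawn triple on the left, stands double on the right. C3 keeps its benzyl group and C9 its hydrogen. The product holds two fused five-membered rings.

For what comes next, unless something else is named, an energy here is an electronic energy at B3LYP-D3(BJ)/def2-SVP in the gas phase and a barrier is counted from the complex of the two partners. Likewise, charges are IAO charges and bond orders are Wiberg bond orders in the IAO basis.

Where does the transition state lie? The transition state lies at 33% of the stretch of the path in which the bonds change. The atoms to look at there are C2 and C9, with N5 and C3 beside them: once 33% of the stretch of the path in which the bonds change lies behind, the electronic energy at B3LYP-D3(BJ)/def2-SVP in the gas phase has come to 15.2 kcal/mol above the complex of the two partners; C2-C9 measures 2.12 Å (bond order 0.38), N5-C3 measures 2.40 Å (0.22). How high is the climb to that point? The calculation finds a 15.2 kcal/mol barrier in electronic energy above the complex of the two partners at B3LYP-D3(BJ)/def2-SVP in the gas phase, beside a 17.9 kcal/mol barrier in electronic energy above the complex of the two partners at ωB97M-V/def2-TZVP//B3LYP-D3(BJ)/def2-SVP in the gas phase.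

How far have the forming bonds come at the transition state? At the transition state the two forming bonds stand, on average, at 28% of their change in bond order; under 40% counts as early and over 60% as late, so it is early; the per cent of the stretch measures something else, the place on the way.

Do C2-C9 and N5-C3 change together or one after the other? Along the path N5-C3 lags behind C2-C9. Where along the stretch does each bond reach the middle of its change? C2-C9 has made half of its change by 40% of the stretch of the path in which the bonds change, and N5-C3 has made half of its change by 63% of that stretch. The path runs in one stage.

Look next at C2-C9 and N5-C3, the two new bonds. Once 97% of the stretch of the path in which the bonds change lies behind, the electronic energy at B3LYP-D3(BJ)/def2-SVP in the gas phase has come to 35.7 kcal/mol below the complex of the two partners; C2-C9 measures 1.53 Å (bond order 1.00), N5-C3 measures 1.55 Å (0.95). At 97% of that stretch the path is not yet at its end: the energy there lies 13.7 kcal/mol above the minimum at the product end of the path. The step as a whole carries a reaction energy that comes to -49.4 kcal/mol in electronic energy between the minima at the two ends of the path at B3LYP-D3(BJ)/def2-SVP in the gas phase.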